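What barrier, what lengths of the two new bonds and what kind of transition state does the step `C[C:1]1=[CH:4]CC[CH:5]=[CH:6]1.C[C:8]#[C:9]C=O>>C[C:1]1=[CH:6][C@H:5]2CC[C@@H:4]1[C:9](C=O)=[C:8]2C` have?

Before any calculation, the forecaster could see the structures and the bonds that change; it could see no number of the calculation. As drawn, from left to right, this step is a Diels-Alder reaction with an alkyne as the dienophile. Turning an acyl group about its bond to the alkyne carbon can give more than one saddle point, and only one of them is given here, so its barrier is not shown to be the lowest; a check of eight reactions of amide, aldehyde, trifluoromethyl ketone and diester alkynes (b3lyp-d3bj with def2-svp, up to five starts each) found two to four, the two lowest about the same in height on six, close on two. Partner A is `C[C:1]1=[CH:4]CC[CH:5]=[CH:6]1`, which bears C1, C4, C5 and C6, and partner B is `C[C:8]#[C:9]C=O`, which bears C8 and C9.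

The structures can be read directly. C1 carries a methyl group and is double-bonded to C4, C5 is double-bonded to C6, and a single bond joins C1 to C6. Two methylene carbons link C4 to C5 and close a ring of six carbons. In the other molecule C8 carries a methyl group, C9 carries the aldehyde group, and a triple bond joins the two. Two bonds form, C4-C9 and C5-C8. In the same step C1-C6 rises to a double bond, C4-C1 and C6-C5 drop to single bonds, and C9-C8 drops to a double bond.

The forecaster reasoned that the aldehyde on C9 would lower the empty orbital of partner B. It thought the methyl on C8 would slightly blunt that effect and add some cost. The forecaster argued that the methyl on C1 would enlarge the orbital coefficient on the terminus remote from it (probably a mistake for the adjacent terminus, C4), so the pairing of C9 with C4 should be the less well matched one. It assumed that an alkyne would react somewhat more slowly than an alkene. It also assumed that the lost translational and rotational freedom would add to the free-energy barrier. The forecaster inferred a barrier from these costs. It reasoned that new bonding would develop further at C8 and that the carbonyl would stabilise a partial negative charge on C9. It expected C5-C8 to be shorter than C4-C9 by a modest margin. The forecaster judged that such lengths would mark a central transition state.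

For the energies, unless something else is named, an energy here is a free energy (harmonic, 1 M) at ωB97X-D/def2-TZVP on geometries from B3LYP-D3(BJ)/def2-SVP in the gas phase and a barrier is counted from the separated molecules. The electronic energy comes first, with the cost of distorting each partner. The electronic distortion energy of partner A at B3LYP-D3(BJ)/def2-SVP in the gas phase, 18.6 kcal/mol, is larger than that of partner B, 14.5 kcal/mol. The 18.6 kcal/mol of electronic energy to distort partner A, the 14.5 kcal/mol of electronic energy to distort partner B and the electronic interaction energy of -20.4 kcal/mol between them add up to the barrier of 12.7 kcal/mol in electronic energy above the separated molecules at B3LYP-D3(BJ)/def2-SVP in the gas phase. Counted by the convention above, the step has a barrier of 34.4 kcal/mol at ωB97X-D/def2-TZVP//B3LYP-D3(BJ)/def2-SVP in the gas phase, in free energy (harmonic, 1 M), above the separated molecules. The blind forecast of 30.0 kcal/mol for the barrier in free energy (harmonic, 1 M) above the separated molecules at ωB97X-D/def2-TZVP//B3LYP-D3(BJ)/def2-SVP in the gas phase turned out 4.4 kcal/mol too low.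

Now the geometry of the saddle point. The optimised structure has a C4-C9 distance of 2.58 Å at the transition state. The forecast of 2.31 Å for C4-C9 turned out 0.27 Å too short. The other new bond stands at a C5-C8 distance of 2.01 Å. The forecast of 2.19 Å for C5-C8 turned out 0.18 Å too long. The path ends with a C4-C9 distance of 1.52 Å at the product end of the path and a C5-C8 distance of 1.52 Å.

For the changes in bonding, the bond orders are of Wiberg's kind, in the IAO basis and the charges are IAO charges, at B3LYP-D3(BJ)/def2-SVP. The same structure has a C4-C9 bond order of 0.18 at the transition state and a C5-C8 bond order of 0.44. Within the ring of partner A it has a C1-C6 bond order of 1.31, a C4-C1 bond order of 1.53 and a C6-C5 bond order of 1.41. Partner B contributes a C9-C8 bond order of 2.31. C4-C9 has covered 18% of the way to its product bond order, and C5-C8 has covered 44% of the way to its product bond order. On average the two forming bonds stand at 31% of their change in bond order. The blind forecast that the transition state would be central does not hold: this is an early transition state.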